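Drawn step, for later me: `c1coc(-c2[c:5]([O:1][CH2:4][CH:11]=[CH2:10])[cH:7][cH:9][cH:6][cH:3]2)n1>>c1coc(C2=[CH:3][CH:6]=[CH:9][C@H:7]([CH2:10][CH:11]=[CH2:4])[C:5]2=[O:1])n1`. C5 carries the ether oxygen O1, and O1 carries the allyl chain C4, C11, C10. One neighbour of C5 in the ring is the carbon bearing the oxazole ring. The other neighbour is C7, a plain ring CH. C7-C10 forms and O1-C4 breaks, so the allyl chain ends up on C7, attached through its far end. C5-O1 rises to a double bond, which gives the ketone of the product. C4-C11 rises to a double bond and C11-C10 drops to a single bond. In the ring, C9-C6 rises to a double bond, and C7 keeps its hydrogen.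

The step drawn here, read from left to right, is a Claisen-type [3,3]-sigmatropic rearrangement of an allyl vinyl or allyl aryl ether, sulfide or amine.

At the saddle point, C7, C5, O1, C4, C11 and C10 form a six-membered ring in a chair.

From the structures alone, what would the step cost? The forecaster reasoned that the step pays the full price of losing the benzene ring, since the product stops at the ketone. The forecaster argued that this loss should slow the step compared with an open-chain ether. The forecaster judged that the strong new carbonyl should outweigh the lost ring, and that conjugation of the oxazole with the new ketone and diene should push the energy further down.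

Now the climb. Unless the sentence names something else, read every energy as electronic energy at ωB97M-V/def2-TZVP on geometries from B3LYP-D3(BJ)/def2-SVP in the gas phase and every barrier as measured from the reactant at its lowest located minimum. The calculation arrives at a barrier of 39.6 kcal/mol above the reactant at its lowest located minimum, in electronic energy at ωB97M-V/def2-TZVP//B3LYP-D3(BJ)/def2-SVP in the gas phase. The blind forecast of 33.0 kcal/mol for the barrier in electronic energy above the reactant at its lowest located minimum at ωB97M-V/def2-TZVP//B3LYP-D3(BJ)/def2-SVP in the gas phase turned out 6.6 kcal/mol too low.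

Next, the same saddle point under other levels. On the geometries optimised at B3LYP-D3(BJ)/def2-SVP, the saddle point's and those of the minima on both sides, the barrier in electronic energy above the reactant at its lowest located minimum in the gas phase comes to 33.5 kcal/mol at B3LYP-D3(BJ)/def2-SVP, 31.1 kcal/mol at B3LYP-D3(BJ)/6-31G(d), 37.9 kcal/mol at ωB97X-D/6-311+G(d,p), 41.3 kcal/mol at ωB97X-D/def2-SVP and 39.6 kcal/mol at ωB97M-V/def2-TZVP. Keeping the functional and swapping the basis set, going from B3LYP-D3(BJ)/def2-SVP to B3LYP-D3(BJ)/6-31G(d)//B3LYP-D3(BJ)/def2-SVP, in electronic energy in the gas phase, lowers the barrier, counted from the reactant at its lowest located minimum, by 2.4 kcal/mol. Changing functional and basis set, going from B3LYP-D3(BJ)/def2-SVP to ωB97X-D/6-311+G(d,p)//B3LYP-D3(BJ)/def2-SVP, in electronic energy in the gas phase, raises the barrier, counted from the reactant at its lowest located minimum, by 4.4 kcal/mol. Changing the functional alone, going from B3LYP-D3(BJ)/def2-SVP to ωB97X-D/def2-SVP//B3LYP-D3(BJ)/def2-SVP, in electronic energy in the gas phase, raises the barrier, counted from the reactant at its lowest located minimum, by 7.8 kcal/mol.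

Last, where the step leads. The two ends come to a 9.1 kcal/mol reaction energy between the minima at the two ends of the path, in electronic energy at ωB97M-V/def2-TZVP//B3LYP-D3(BJ)/def2-SVP in the gas phase. The same two ends come to a 10.3 kcal/mol reaction energy between the minima at the two ends of the path, in electronic energy at B3LYP-D3(BJ)/def2-SVP in the gas phase. The step comes to a 10.0 kcal/mol reaction energy between the reactant and the product, each at its lowest located minimum, in electronic energy at ωB97M-V/def2-TZVP//B3LYP-D3(BJ)/def2-SVP in the gas phase. The blind forecast of -5.0 kcal/mol for the reaction energy in electronic energy between the reactant and the product, each at its lowest located minimum at ωB97M-V/def2-TZVP//B3LYP-D3(BJ)/def2-SVP in the gas phase turned out 15.0 kcal/mol too low.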